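What can be read off the drawing, and what cannot? The reaction as drawn is `[H]/N=[CH:8]\[C:3](N)=O.N[NH2:6]>>N[CH:3]=O.[H]/N=[CH:8]\[NH:6]N`. In `[H]/N=[CH:8]\[C:3](N)=O`, C3 carries a carbonyl oxygen and an amino group and is joined to C8. C8 carries one hydrogen and a double bond to an imine nitrogen. In the partner `N[NH2:6]`, N6 carries H6, a further hydrogen and a second nitrogen. On the right stand `N[CH:3]=O`, with the former H6 on C3, and `[H]/N=[CH:8]\[NH:6]N`, with N6 on C8. Which bonds must change to get there? Two bonds break, C3-C8 and N6-H6, and two form, C8-N6 and C3-H6. The atoms C3, C8, N6 and H6 make up a ring of four atoms at the transition state. That much is certain from the structures. The drawing stays silent on timing and on cost, so anything said about those at this stage is an expectation and has to wait for a test.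

The forecaster reasoned that C8 was electrophilic and that N6 was a good nucleophile. The addition of N6 to C8 should be the cheap part and should come ahead of the loss of H6 from N6. The forecaster judged the transfer of H6 to C3 and the scission of C3-C8 to be the costly events. Those events were expected near the product side, so the saddle should sit late. The forecaster pictured an addition-like phase and then a fragmentation phase, two stages through one saddle. The forecaster argued that four-centre hydrogen transfers of this kind were expensive.

What has to be fixed before any of this can be tested? Two conventions do. For the energies, the level is B3LYP-D3(BJ)/def2-SVP in the gas phase and the energies are given in electronic energy, unless something else is named; a barrier is counted from the complex of the two partners. For the bonds, the bond orders are of Wiberg's kind, in the IAO basis.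

What do the two carbons and the travelling hydrogen show partway along the path? The things to look at are the distance from N6 to C8, the distance from H6 to C3, and the link between the two carbons. At 50% of the stretch of the path in which the bonds change the electronic energy at B3LYP-D3(BJ)/def2-SVP in the gas phase is 56.4 kcal/mol above the complex of the two partners, with C3-H6 at 2.47 Å (bond order 0.01), C8-N6 at 1.60 Å (0.71), N6-H6 at 1.03 Å (0.87), C3-C8 at 2.11 Å (0.50).

One point cannot settle a sequence, so what is needed is a mark for each bond on the same scale. Do the bonds change together or one after the other? Take the two bonds at N6. C8-N6 is half changed at 39% of the stretch of the path in which the bonds change. N6-H6 is half changed at 83% of that stretch. On the sequence of these two, the blind forecast that C8-N6 would change before N6-H6 along the path holds: along the path C8-N6 changes before N6-H6. The two bonds at C3 are next. C3-C8 is half changed at 53% of the stretch of the path in which the bonds change. C3-H6 is half changed at 84% of that stretch. What of the two bonds that involve H6? Along the path N6-H6 and C3-H6 change together. The blind forecast that the path would run in two stages does not hold: along the path the bonds change in one stage.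

Where on the path does the saddle lie? The transition state comes at 74% of the stretch of the path in which the bonds change. The blind forecast that the transition state would be late does not hold: judged by how far the bond changes have come, the transition state is central.

How high is that saddle? The calculation arrives at a barrier in electronic energy above the complex of the two partners at B3LYP-D3(BJ)/def2-SVP in the gas phase that comes to 64.0 kcal/mol. Beside it stands a barrier in electronic energy above the complex of the two partners at ωB97M-V/def2-TZVP//B3LYP-D3(BJ)/def2-SVP in the gas phase that comes to 65.7 kcal/mol. As for the height, the blind forecast of 45.0 kcal/mol for the barrier in electronic energy above the complex of the two partners at B3LYP-D3(BJ)/def2-SVP in the gas phase was 19.0 kcal/mol too low.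

Which bonds have moved on at the transition state, and by comparison with which? For the nitrogen side, at the transition state, C8-N6 is further along than N6-H6. For the carbon side, C3-C8 is further along than C3-H6 at the transition state.

A statement of that kind still calls for distances and bond orders. The next point to inspect lies right beside the saddle: what has become of H6 and of the link between C3 and C8 there? At 75% of the stretch of the path in which the bonds change the electronic energy at B3LYP-D3(BJ)/def2-SVP in the gas phase is 64.0 kcal/mol above the complex of the two partners, with C3-H6 at 1.96 Å (bond order 0.13), C8-N6 at 1.53 Å (0.83), N6-H6 at 1.06 Å (0.72), C3-C8 at 2.47 Å (0.19).

The point at 75% of that stretch is not the path's end: its energy stands 75.4 kcal/mol above the minimum at the product end of the path. The calculation gives a reaction energy of -11.4 kcal/mol in electronic energy between the minima at the two ends of the path at B3LYP-D3(BJ)/def2-SVP in the gas phase.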